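`Clc1ccccc1[N:8]=[N+:2]=[N-:9].C/[CH:1]=[CH:4]\[N+](=O)[O-]`

Start with the drawing, and look at what sits on the atoms that are about to react. What sits on N8? An aromatic ring, and that ring carries a chlorine atom on the carbon next to the one bonded to N8. N9, the terminal nitrogen, carries no substituent, and N2 stands between the two. On the alkene, C1 carries a methyl group and C4 carries a nitro group. Here is the step: `Clc1ccccc1[N:8]=[N+:2]=[N-:9].C/[CH:1]=[CH:4]\[N+](=O)[O-]>>C[C@@H:1]1[N:8](c2ccccc2Cl)[N:2]=[N:9][C@@H:4]1[N+](=O)[O-]`.

As drawn, from left to right, this step is a 1,3-dipolar cycloaddition of an azide to an alkene.

Which bonds change? Two bonds form, N8-C1 and N9-C4, and C1-C4 and N8-N2 each drop to a single bond. The product holds a five-membered ring, with the methyl group and the nitro group on neighbouring ring carbons.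

The saddle point and the minima on both sides were optimised at B3LYP-D3(BJ)/def2-SVP, and the other two levels are single points on those structures. So what can you ask? How high is the barrier, and how far does that number differ from level to level? What follows is electronic energy at B3LYP-D3(BJ)/def2-SVP in the gas phase, with each barrier counted from the separated molecules, wherever nothing else is named.

Take the geometry's own level to begin with. For this step, the calculation arrives at a barrier of 10.3 kcal/mol at B3LYP-D3(BJ)/def2-SVP in the gas phase, in electronic energy, above the separated molecules. Product against reactants, you have a -27.0 kcal/mol reaction energy at B3LYP-D3(BJ)/def2-SVP in the gas phase, in electronic energy, between the separate, relaxed molecules of the two sides.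

Which level comes next? Take the one whose name carries the same basis set, PBE0-D3(BJ)/def2-SVP. The saddle point now stands at a barrier of 10.1 kcal/mol at PBE0-D3(BJ)/def2-SVP//B3LYP-D3(BJ)/def2-SVP in the gas phase, in electronic energy, above the separated molecules. For the step as a whole, this calculation has a -34.3 kcal/mol reaction energy at PBE0-D3(BJ)/def2-SVP//B3LYP-D3(BJ)/def2-SVP in the gas phase, in electronic energy, between the separate, relaxed molecules of the two sides. Set against B3LYP-D3(BJ)/def2-SVP, PBE0-D3(BJ)/def2-SVP//B3LYP-D3(BJ)/def2-SVP moves the barrier, counted from the separated molecules, by 0.2 kcal/mol: the two values count as about the same; both barriers are in electronic energy in the gas phase.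

And the level with a different name in both parts, M06-2X/6-31G(d)? Here the saddle point comes out with a barrier of 12.9 kcal/mol at M06-2X/6-31G(d)//B3LYP-D3(BJ)/def2-SVP in the gas phase, in electronic energy, above the separated molecules. Product against reactants, the entry is a -34.2 kcal/mol reaction energy at M06-2X/6-31G(d)//B3LYP-D3(BJ)/def2-SVP in the gas phase, in electronic energy, between the separate, relaxed molecules of the two sides. Set against B3LYP-D3(BJ)/def2-SVP, M06-2X/6-31G(d)//B3LYP-D3(BJ)/def2-SVP raises the barrier, counted from the separated molecules, by 2.6 kcal/mol; both barriers are in electronic energy in the gas phase.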